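The forecaster could see two structures, the bonds that change, the level and the medium. It could see no number of the calculation: neither the height of the barrier nor the geometry of the saddle point. The step as drawn is `CC(C)CC[S:9]C.C=C[CH2:4][Cl:3]>>C=C[CH2:4][S@@+:9](C)CCC(C)C.[Cl-:3]`. As drawn, from left to right, this step is a bimolecular alkylation of a sulfide by an alkyl halide to a sulfonium salt. Partner A is `C[S:9]CCC(C)C`, which bears S9, and partner B is `C=C[CH2:4][Cl:3]`, which bears Cl3 and C4. In partner A, S9 carries a methyl group and a branched chain; in partner B, C4 stands between a vinyl group and Cl3. S9-C4 forms and C4-Cl3 breaks.

What could be reasoned from that much? The forecaster reasoned that a neutral sulfide would displace chloride from C4 and leave a pair of ions. It argued that conjugation with the neighbouring vinyl group should lower the barrier. The forecaster expected a polar solvent to lower it further by stabilising the separating charges. From an intrinsic barrier reduced by both effects, one figure for the enthalpy barrier was expected. The forecaster reasoned that a third-row nucleophile at a primary allylic carbon should give a fairly symmetric transition state. It judged that C4-Cl3 would be clearly stretched at that point and that S9-C4 would still exceed a normal single bond. The forecaster guessed one length for each of the two bonds. It pictured a central transition state, with the allylic activation expected to shift it toward neither side.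

Now to what has to be known, one question at a time. Begin with the two molecules apart: which pair of frontier orbitals stands closer? The gap from the HOMO of partner B to the LUMO of partner A at B3LYP-D3(BJ)/ma-def2-SVP (with p functions on hydrogen), 7.9 eV, is larger than the gap from the HOMO of partner A to the LUMO of partner B at B3LYP-D3(BJ)/ma-def2-SVP (with p functions on hydrogen), 5.2 eV.

Energies come next, and they need a frame. For all that follow, the level is ωB97M-V/def2-TZVP//B3LYP-D3(BJ)/ma-def2-SVP (with p functions on hydrogen) in a conductor-like polarizable continuum model of acetonitrile and the energies are given in enthalpy, unless something else is named; a barrier is counted from the separated molecules; the geometries were optimised in that medium too. What separates the two sides of the step? Between them stands a -1.1 kcal/mol reaction energy in enthalpy between the separate, relaxed molecules of the two sides at ωB97M-V/def2-TZVP//B3LYP-D3(BJ)/ma-def2-SVP (with p functions on hydrogen) in a conductor-like polarizable continuum model of acetonitrile. How high is the pass between them, and how much does the answer depend on the functional? In the calculation, with the saddle point and the minima on both sides kept as optimised at B3LYP-D3(BJ)/ma-def2-SVP (with p functions on hydrogen), the barrier in enthalpy above the separated molecules in a conductor-like polarizable continuum model of acetonitrile comes to 7.6 kcal/mol at B3LYP-D3(BJ)/ma-def2-SVP (with p functions on hydrogen), 19.2 kcal/mol at M06-2X/def2-TZVP, 14.5 kcal/mol at PBE0-D3(BJ)/def2-TZVP, 17.8 kcal/mol at ωB97X-D/def2-TZVP and 18.4 kcal/mol at ωB97M-V/def2-TZVP. The blind forecast of 22.0 kcal/mol for the barrier in enthalpy above the separated molecules at ωB97M-V/def2-TZVP//B3LYP-D3(BJ)/ma-def2-SVP (with p functions on hydrogen) in a conductor-like polarizable continuum model of acetonitrile was 3.6 kcal/mol too high.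

Now the geometry, beginning with the bond that breaks. The optimised path has a C4-Cl3 distance of 1.85 Å at the reactant end of the path and a C4-Cl3 distance of 2.45 Å at the transition state. The forecast of 2.30 Å for C4-Cl3 was 0.15 Å too short, which counts as a hit.

And the bond that forms? Here the computed path has an S9-C4 distance of 1.85 Å at the product end of the path and an S9-C4 distance of 2.66 Å at the transition state. The forecast of 2.45 Å for S9-C4 was 0.21 Å too short. The three reacting atoms at the saddle point span an angle S9-C4-Cl3 of 162° at the transition state.

Lengths alone leave open how much bonding remains at that point, and a measure of electrons is needed. The bond orders are of Wiberg's kind, in the IAO basis and the charges are IAO charges, at B3LYP-D3(BJ)/ma-def2-SVP (with p functions on hydrogen). Where does the charge sit along the way? For Cl3 the calculation has Cl3 with a charge of -0.19 e at the reactant end of the path, then Cl3 with a charge of -0.68 e at the transition state. For the sulfur the pair is S9 with a charge of 0.02 e at the reactant end of the path, then S9 with a charge of 0.23 e at the transition state. For C4 it is C4 with a charge of -0.20 e at the reactant end of the path, then C4 with a charge of -0.11 e at the transition state. Counted by molecule, partner A has given up 0.27 e of charge at the transition state, and partner B has taken up 0.27 e of charge at the transition state.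

What remains is the position of the saddle point between its two ends. The optimised structure has an S9-C4 bond order of 0.28 at the transition state and a C4-Cl3 bond order of 0.38. Measured against the ends of the path, S9-C4 has covered 30% of the way to its product bond order, and C4-Cl3 has covered 60% of the way to its product bond order. On average the two forming and breaking bonds stand at 45% of their change in bond order. The blind forecast that the transition state would be central holds: the transition state is central.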